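How far does the barrier of one saddle point differ when I take it to other levels of theory?

Let's start with the drawing: `FC(F)(F)[C:8]#[N+:3][S-:9].N#CC/[N:6]=[CH:1]/c1ccccc1>>N#CC[N:6]1[S:9][N:3]=[C:8](C(F)(F)F)[C@H:1]1c1ccccc1`. On the left, C8 carries the trifluoromethyl group and is joined by a triple bond to N3, which bears the formal positive charge. S9 sits on N3 and bears the formal negative charge. In the other partner, C1 carries a phenyl ring and a hydrogen and is double-bonded to N6, and N6 carries a methylene group with a cyano group on it. Two bonds must form, C8-C1 and S9-N6, and a five-membered ring closes through N6, S9, N3, C8 and C1. C1-N6 drops to a single bond, and C8-N3 drops to a double bond.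

As drawn, from left to right, this step is a 1,3-dipolar cycloaddition of a nitrile sulfide to an imine. This way round is computed here as a rival to the other one; whether partners of these two kinds take it in an experiment is not said here.

The saddle point and the minima on both sides were optimised at B3LYP-D3(BJ)/def2-SVP, and each other level is a single point on those geometries. For the energies, the level is B3LYP-D3(BJ)/def2-SVP in the gas phase and the energies are given in electronic energy, unless something else is named; a barrier is counted from the separated molecules. What does each other level do to the barrier? How high does the barrier stand at each one? And what reaction energy goes with each?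

Take a change of basis set to begin with. In electronic energy in the gas phase, the change from B3LYP-D3(BJ)/def2-SVP to B3LYP-D3(BJ)/6-31G(d)//B3LYP-D3(BJ)/def2-SVP moves the barrier, counted from the separated molecules, by 0.2 kcal/mol, which counts as about the same. Now the dispersion term itself: at B3LYP-D3(BJ)/def2-SVP, in electronic energy, the D3(BJ) dispersion term lowers the barrier, counted from the separated molecules, by 12.3 kcal/mol. Next come both changes at once: in electronic energy in the gas phase, the change from B3LYP-D3(BJ)/def2-SVP to B3LYP/6-31G(d)//B3LYP-D3(BJ)/def2-SVP raises the barrier, counted from the separated molecules, by 12.6 kcal/mol. Two further levels carry other names. In electronic energy in the gas phase, the change from B3LYP-D3(BJ)/def2-SVP to M06-2X/def2-TZVP//B3LYP-D3(BJ)/def2-SVP raises the barrier, counted from the separated molecules, by 6.7 kcal/mol. In electronic energy in the gas phase, the change from B3LYP-D3(BJ)/def2-SVP to ωB97M-V/def2-TZVP//B3LYP-D3(BJ)/def2-SVP raises the barrier, counted from the separated molecules, by 4.5 kcal/mol.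

How high is the barrier itself at each level? The starting point is a barrier of 4.5 kcal/mol in electronic energy above the separated molecules at B3LYP-D3(BJ)/def2-SVP in the gas phase. The calculation then gives a barrier of 4.7 kcal/mol in electronic energy above the separated molecules at B3LYP-D3(BJ)/6-31G(d)//B3LYP-D3(BJ)/def2-SVP in the gas phase. Next stands a barrier of 16.8 kcal/mol in electronic energy above the separated molecules at B3LYP/def2-SVP//B3LYP-D3(BJ)/def2-SVP in the gas phase. Beside it comes a barrier of 17.1 kcal/mol in electronic energy above the separated molecules at B3LYP/6-31G(d)//B3LYP-D3(BJ)/def2-SVP in the gas phase. The two remaining levels give a barrier of 11.2 kcal/mol in electronic energy above the separated molecules at M06-2X/def2-TZVP//B3LYP-D3(BJ)/def2-SVP in the gas phase and a barrier of 9.0 kcal/mol in electronic energy above the separated molecules at ωB97M-V/def2-TZVP//B3LYP-D3(BJ)/def2-SVP in the gas phase.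

Now the two ends of the step, in the same order of levels. The starting point here is a reaction energy of -31.3 kcal/mol in electronic energy between the separate, relaxed molecules of the two sides at B3LYP-D3(BJ)/def2-SVP in the gas phase. Then comes a reaction energy of -31.0 kcal/mol in electronic energy between the separate, relaxed molecules of the two sides at B3LYP-D3(BJ)/6-31G(d)//B3LYP-D3(BJ)/def2-SVP in the gas phase. Next stands a reaction energy of -19.4 kcal/mol in electronic energy between the separate, relaxed molecules of the two sides at B3LYP/def2-SVP//B3LYP-D3(BJ)/def2-SVP in the gas phase. Beside it comes a reaction energy of -19.2 kcal/mol in electronic energy between the separate, relaxed molecules of the two sides at B3LYP/6-31G(d)//B3LYP-D3(BJ)/def2-SVP in the gas phase. The two remaining levels give a reaction energy of -35.8 kcal/mol in electronic energy between the separate, relaxed molecules of the two sides at M06-2X/def2-TZVP//B3LYP-D3(BJ)/def2-SVP in the gas phase and a reaction energy of -41.4 kcal/mol in electronic energy between the separate, relaxed molecules of the two sides at ωB97M-V/def2-TZVP//B3LYP-D3(BJ)/def2-SVP in the gas phase.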